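The bonds that have to be made and broken carry their atom labels in `CN[CH:5](C[CH:4]=[O:2])[OH:6]>>CN[C:5](C[CH2:4][OH:2])=[O:6]`. What changes in this step is this: a carbon-hydrogen bond forms, a hydrogen-oxygen bond forms, a carbon-hydrogen bond breaks, a hydrogen-oxygen bond breaks, a carbon-oxygen single bond becomes a double bond and a carbon-oxygen double bond becomes a single bond; the class of this step holds steps that start from one molecule, taken from two public data sets and computed anew, that share one pattern of such changes with it. Of a structure only the changing bonds, and which of them have an atom in common, decide on membership; 10 non-hydrogen atoms is the largest member's size. The reactant is one open-chain molecule with two functional ends. At one end stands C5, a hemiaminal carbon: it bears a methylamino group through its nitrogen, the hydroxyl oxygen O6 with its hydrogen H6, the hydrogen H5, and a methylene group. That methylene group joins C5 to C4, the carbon of an aldehyde group, which carries a hydrogen of its own and a double bond to O2. No bond joins C5 and C4 directly; the methylene carbon stands between them. Two bonds break and two form. H5 passes from carbon to carbon: C5-H5 breaks and C4-H5 forms. H6 passes from oxygen to oxygen: O6-H6 breaks and O2-H6 forms. C5-O6 rises to a double bond and C4-O2 drops to a single bond. At the saddle point, C5, H5, C4, O2, H6 and O6 form a ring of six atoms. The product is an amide with a primary alcohol at its other end: C5 now bears the carbonyl oxygen O6, C4 has gained H5, and O2 bears the former H6 as a hydroxyl group. The two barriers told here count from the minimum at the reactant end of the path; in this class one molecule passes through the saddle point; all at B3LYP-D3(BJ)/def2-SVP in the gas phase, the geometries and harmonic frequencies too. No vibration is ever at rest; what all of them keep at absolute zero is the zero-point energy, and its change enters the barrier. This step's barrier goes from 41.2 kcal/mol in electronic energy to 38.3 kcal/mol with zero-point energy: by -2.9 kcal/mol. -4.2 kcal/mol is the median correction over 76 of the class's steps, and -5.1 kcal/mol to -3.3 kcal/mol holds four in five of them; the step told here lies over that range. Taking 4.2 kcal/mol off the electronic barrier of each of these steps gave the one with zero-point energy to within 0.9 kcal/mol in at least four cases in five: the margin to keep. Applied here the rule yields 37.0 kcal/mol, the calculation 38.3 kcal/mol; that leaves 1.3 kcal/mol, which is outside the margin.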